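The case under discussion is an amide whose nitrogen bears a silyl group: `C[N:7]([SiH3:1])[C:9](c1cccc(F)c1)=[O:4]>>C/[N:7]=[C:9](\c1cccc(F)c1)[O:4][SiH3:1]`. On the left, N7 carries three groups: a methyl group, the silyl group through Si1, and the carbonyl carbon C9. C9 holds the double-bonded O4 and a phenyl ring with a fluorine at the meta position. On the right, Si1 is bonded to O4, while N7 keeps its methyl group and is double-bonded to C9.

As drawn, from left to right, this step is a 1,3-shift of a silyl group from nitrogen to oxygen.

As drawn, Si1-N7 breaks and Si1-O4 forms; N7-C9 rises to a double bond and C9-O4 drops to a single bond.

The forecaster pictured silicon bonded to both N7 and O4 at the saddle point. The forecaster reasoned that silicon could expand its coordination, which would make a pentacoordinate arrangement tolerable. The forecaster expected the cost to lie mainly in the cyclic geometry and in partly diverting the nitrogen lone pair. The forecaster judged the meta fluorine too remote to affect the migration, and it thought the methyl group too small to impede it.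

For the balance of the two sides, the forecaster reasoned that silicon would bond to oxygen more strongly than to nitrogen. It expected the strong conjugation of the reactant amide to oppose this, and it thought the product's carbon-nitrogen double bond would conjugate with the aryl ring only modestly. The forecaster concluded that the silicon-oxygen bond strength would decide the matter, with the product below the reactant.

Two questions now stand open: how high the saddle point lies, and where the product lies. For both, a convention is needed: unless something else is named, an energy here is an electronic energy at ωB97M-V/def2-TZVP on geometries from B3LYP-D3(BJ)/def2-SVP in the gas phase, and a barrier is counted from the reactant at its lowest located minimum.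

Passage from the amide to the product meets a 10.1 kcal/mol barrier in electronic energy above the reactant at its lowest located minimum at ωB97M-V/def2-TZVP//B3LYP-D3(BJ)/def2-SVP in the gas phase. The blind forecast of 28.0 kcal/mol for the barrier in electronic energy above the reactant at its lowest located minimum at ωB97M-V/def2-TZVP//B3LYP-D3(BJ)/def2-SVP in the gas phase lies 17.9 kcal/mol over the calculated value.

A second starting point is available on the path itself, and it comes with a 10.2 kcal/mol barrier in electronic energy above the minimum at the reactant end of the path at ωB97M-V/def2-TZVP//B3LYP-D3(BJ)/def2-SVP in the gas phase.

The level of theory is the next variable. On the geometries optimised at B3LYP-D3(BJ)/def2-SVP, the saddle point's and those of the minima on both sides, the barrier in electronic energy above the reactant at its lowest located minimum in the gas phase comes to 11.9 kcal/mol at B3LYP-D3(BJ)/def2-SVP, 10.7 kcal/mol at B3LYP-D3(BJ)/6-31G(d), 9.4 kcal/mol at PBE0-D3(BJ)/def2-TZVP, 12.1 kcal/mol at ωB97X-D/def2-SVP and 10.1 kcal/mol at ωB97M-V/def2-TZVP. Each of these can be set against the level that supplied the geometries. In electronic energy in the gas phase, the change from B3LYP-D3(BJ)/def2-SVP to B3LYP-D3(BJ)/6-31G(d)//B3LYP-D3(BJ)/def2-SVP lowers the barrier, counted from the reactant at its lowest located minimum, by 1.2 kcal/mol. Next, in electronic energy in the gas phase, the change from B3LYP-D3(BJ)/def2-SVP to PBE0-D3(BJ)/def2-TZVP//B3LYP-D3(BJ)/def2-SVP lowers the barrier, counted from the reactant at its lowest located minimum, by 2.5 kcal/mol. Finally, in electronic energy in the gas phase, the change from B3LYP-D3(BJ)/def2-SVP to ωB97X-D/def2-SVP//B3LYP-D3(BJ)/def2-SVP moves the barrier, counted from the reactant at its lowest located minimum, by 0.2 kcal/mol, which counts as about the same.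

What remains is where the step leads. The step closes with a reaction energy in electronic energy between the minima at the two ends of the path at ωB97M-V/def2-TZVP//B3LYP-D3(BJ)/def2-SVP in the gas phase that comes to 3.1 kcal/mol. The same two minima show a reaction energy in electronic energy between the minima at the two ends of the path at B3LYP-D3(BJ)/def2-SVP in the gas phase that comes to 4.6 kcal/mol. The separate molecules show a reaction energy in electronic energy between the separate, relaxed molecules of the two sides at ωB97M-V/def2-TZVP//B3LYP-D3(BJ)/def2-SVP in the gas phase that comes to 3.0 kcal/mol. The blind forecast of -4.0 kcal/mol for the reaction energy in electronic energy between the separate, relaxed molecules of the two sides at ωB97M-V/def2-TZVP//B3LYP-D3(BJ)/def2-SVP in the gas phase lies 7.0 kcal/mol under the calculated value.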